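`CC(=O)N[c:3]1o[cH:7][cH:4][cH:2]1.COC(=O)OC[CH:5]=[O:9]`

I need two new bonds, C7-C5 and C3-O9, in this step: `CC(=O)N[c:3]1o[cH:7][cH:4][cH:2]1.COC(=O)OC[CH:5]=[O:9]>>COC(=O)OC[C@H:5]1[C@@H:7]2O[C@@:3](NC(C)=O)([CH:2]=[CH:4]2)[O:9]1`. As drawn, from left to right, this step is a hetero-Diels-Alder reaction of a diene with a heterodienophile. I read the rest off the drawing. C5-O9 drops to a single bond. C7-C4 drops to a single bond, and so does C2-C3. C4-C2 rises to a double bond. The five-membered ring of `CC(=O)N[c:3]1[cH:2][cH:4][cH:7]o1` carries the acetamide nitrogen on C3, and its oxygen links C3 to C7. The partner `COC(=O)OC[CH:5]=[O:9]` brings C5 and O9, the aldehyde carbon and its oxygen. A carbonate group stands on the methylene next to C5. The new ring holds C3, C2, C4, C7, C5 and O9, so it has six atoms. The saddle point between the two ends is endo.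

I have one saddle point and several numbers for its barrier. How high is it? From which zero do I count? How far does the number move with the level? What does a continuum solvent do to it? Where does the step end?

Now I fix my terms. The level is ωB97M-V/def2-TZVP//B3LYP-D3(BJ)/def2-SVP in the gas phase, the energies are given in electronic energy and a barrier is counted from the separated molecules, unless something else is named. The calculation gives the step a 14.6 kcal/mol barrier at ωB97M-V/def2-TZVP//B3LYP-D3(BJ)/def2-SVP in the gas phase, in electronic energy, above the separated molecules.

Two partners give me two zeros: the separated molecules and the complex they form. I take the second. From the minimum at the reactant end of the path, the step has a 22.3 kcal/mol barrier at ωB97M-V/def2-TZVP//B3LYP-D3(BJ)/def2-SVP in the gas phase, in electronic energy, above the complex of the two partners. How far apart do the two zeros lie at the geometry's own level? Counted from the complex of the two partners the barrier in electronic energy at B3LYP-D3(BJ)/def2-SVP in the gas phase is 11.2 kcal/mol higher than counted from the separated molecules. One caution: in a basis of this size each partner borrows the other's basis functions once the two are close, which lowers the complex and the transition state by a few kcal/mol against the separated molecules (basis-set superposition).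

Next I hold the geometries and change the level alone. On the geometries optimised at B3LYP-D3(BJ)/def2-SVP, the saddle point's and those of the minima on both sides, the barrier in electronic energy above the separated molecules in the gas phase comes to 12.6 kcal/mol at B3LYP-D3(BJ)/def2-SVP, 11.0 kcal/mol at B3LYP-D3(BJ)/6-31G(d), 17.2 kcal/mol at ωB97X-D/def2-TZVP and 14.6 kcal/mol at ωB97M-V/def2-TZVP. I take two of the shifts in turn. In electronic energy in the gas phase, the change from B3LYP-D3(BJ)/def2-SVP to B3LYP-D3(BJ)/6-31G(d)//B3LYP-D3(BJ)/def2-SVP lowers the barrier, counted from the separated molecules, by 1.6 kcal/mol. Then, in electronic energy in the gas phase, the change from B3LYP-D3(BJ)/def2-SVP to ωB97X-D/def2-TZVP//B3LYP-D3(BJ)/def2-SVP raises the barrier, counted from the separated molecules, by 4.6 kcal/mol.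

Last comes the solvent. I return to the geometry's own level and swap the medium. At B3LYP-D3(BJ)/def2-SVP, in electronic energy, a conductor-like polarizable continuum model of acetonitrile in place of the gas phase raises the barrier, counted from the separated molecules, by 2.9 kcal/mol, and at B3LYP-D3(BJ)/def2-SVP, in electronic energy, the SMD (solvation model based on density) continuum model of acetonitrile in place of the gas phase raises the barrier, counted from the separated molecules, by 2.9 kcal/mol. The other solvent comes next. At B3LYP-D3(BJ)/def2-SVP, in electronic energy, a conductor-like polarizable continuum model of toluene in place of the gas phase raises the barrier, counted from the separated molecules, by 1.4 kcal/mol, and at B3LYP-D3(BJ)/def2-SVP, in electronic energy, the SMD (solvation model based on density) continuum model of toluene in place of the gas phase raises the barrier, counted from the separated molecules, by 1.6 kcal/mol.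

Where does the step lead? The step ends with a 3.3 kcal/mol reaction energy at ωB97M-V/def2-TZVP//B3LYP-D3(BJ)/def2-SVP in the gas phase, in electronic energy, between the minima at the two ends of the path. I find an 11.5 kcal/mol reaction energy at B3LYP-D3(BJ)/def2-SVP in the gas phase, in electronic energy, between the minima at the two ends of the path.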